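I start with the drawing: `c1ccc(O/[CH:7]=[CH:2]/[CH:9]=[CH2:3])cc1.N#C[C:6]#[C:5]C#N>>N#C[C:6]1=[C:5](C#N)[C@@H:7](Oc2ccccc2)[CH:2]=[CH:9][CH2:3]1`. On the left, C7 carries the phenoxy group through its oxygen, and C3 is a methylene end. C2 and C9 link those two ends and carry only hydrogen. On the other partner, C5 and C6 each carry a cyano group. I pair the ends: C3 meets C6, and C7 meets C5. Two bonds form, C3-C6 and C7-C5. C9-C2 rises to a double bond. C3-C9 drops to a single bond. C2-C7 drops to a single bond. C6-C5 is drawn triple on the left and double on the right. The step drawn here, read from left to right, is a Diels-Alder reaction with an alkyne as the dienophile. At the saddle point the reacting atoms form a ring of six atoms.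

That saddle point and the minima on both sides were optimised at B3LYP-D3(BJ)/def2-SVP. Every other level I use is a single point on those geometries. Three questions stand open. How high is this barrier? What does each other level do to it? What does the whole step come to? I fix the convention before any number. Unless the sentence names something else, read every energy as electronic energy at B3LYP-D3(BJ)/def2-SVP in the gas phase and every barrier as measured from the separated molecules.

I take the shifts before the barriers. I begin with the dispersion term alone. At B3LYP-D3(BJ)/def2-SVP, in electronic energy, the D3(BJ) dispersion term lowers the barrier, counted from the separated molecules, by 10.8 kcal/mol. Next is the first of the four single points with a new functional and a new basis set. Set against B3LYP-D3(BJ)/def2-SVP, M06-2X/6-311+G(d,p)//B3LYP-D3(BJ)/def2-SVP raises the barrier, counted from the separated molecules, by 4.3 kcal/mol; both barriers are in electronic energy in the gas phase. The next one keeps a dispersion term of the same kind. Set against B3LYP-D3(BJ)/def2-SVP, PBE0-D3(BJ)/def2-TZVP//B3LYP-D3(BJ)/def2-SVP moves the barrier, counted from the separated molecules, by 0.1 kcal/mol: the two values count as about the same; both barriers are in electronic energy in the gas phase. The last two carry related names, and I take them one after the other. Set against B3LYP-D3(BJ)/def2-SVP, ωB97M-V/def2-TZVP//B3LYP-D3(BJ)/def2-SVP raises the barrier, counted from the separated molecules, by 5.7 kcal/mol; both barriers are in electronic energy in the gas phase. Set against B3LYP-D3(BJ)/def2-SVP, ωB97X-D/def2-TZVP//B3LYP-D3(BJ)/def2-SVP raises the barrier, counted from the separated molecules, by 6.6 kcal/mol; both barriers are in electronic energy in the gas phase.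

Now the barriers themselves, level by level. On the geometries optimised at B3LYP-D3(BJ)/def2-SVP, the saddle point's and those of the minima on both sides, the barrier in electronic energy above the separated molecules in the gas phase comes to 8.0 kcal/mol at B3LYP-D3(BJ)/def2-SVP, 18.8 kcal/mol at B3LYP/def2-SVP, 12.3 kcal/mol at M06-2X/6-311+G(d,p), 8.1 kcal/mol at PBE0-D3(BJ)/def2-TZVP, 13.7 kcal/mol at ωB97M-V/def2-TZVP and 14.6 kcal/mol at ωB97X-D/def2-TZVP.

One question remains: what does the step come to, from the relaxed molecules on the left to the relaxed product on the right? I keep the same order of levels. I open with a -61.2 kcal/mol reaction energy between the separate, relaxed molecules of the two sides, in electronic energy at B3LYP-D3(BJ)/def2-SVP in the gas phase. Next comes a -51.6 kcal/mol reaction energy between the separate, relaxed molecules of the two sides, in electronic energy at B3LYP/def2-SVP//B3LYP-D3(BJ)/def2-SVP in the gas phase. Then I note a -63.5 kcal/mol reaction energy between the separate, relaxed molecules of the two sides, in electronic energy at M06-2X/6-311+G(d,p)//B3LYP-D3(BJ)/def2-SVP in the gas phase. After that I write down a -67.1 kcal/mol reaction energy between the separate, relaxed molecules of the two sides, in electronic energy at PBE0-D3(BJ)/def2-TZVP//B3LYP-D3(BJ)/def2-SVP in the gas phase. The fifth entry is a -66.3 kcal/mol reaction energy between the separate, relaxed molecules of the two sides, in electronic energy at ωB97M-V/def2-TZVP//B3LYP-D3(BJ)/def2-SVP in the gas phase. My list closes with a -64.3 kcal/mol reaction energy between the separate, relaxed molecules of the two sides, in electronic energy at ωB97X-D/def2-TZVP//B3LYP-D3(BJ)/def2-SVP in the gas phase.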